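`CO[c:4]1[cH:9][cH:8]oc(=O)[cH:1]1.C[C:2]#[C:6]C(F)(F)F>>CO[C:4]1=[CH:9][C@H:8]2OC(=O)[C@@H:1]1[C:6](C(F)(F)F)=[C:2]2C`

`CO[c:4]1[cH:9][cH:8]oc(=O)[cH:1]1.CO[C:6]#[C:2]C>>CO[C:4]1=[CH:9][C@H:8]2OC(=O)[C@@H:1]1[C:6](OC)=[C:2]2C`

One class holds both reactions shown: taken from left to right as drawn, either one is a Diels-Alder reaction of a 2-pyrone with an alkyne.

The trifluoromethyl member and the methoxy member share the same pyrone, with a methoxy group on C4, and the alkyne of each carries a methyl group on C2. Each left-hand side is two separate molecules, that pyrone and one alkyne. Each right-hand side is one bicyclic molecule: a six-membered carbocycle spanned by a bridge of ring oxygen and carbonyl carbon.

The right-hand side has two bonds that the left-hand side lacks, C1-C6 and C8-C2. No connection between two atoms is gone; the changes in the remaining bonds are changes of bond multiplicity. C6-C2 is a triple bond on the left-hand side and a double bond on the right-hand side. C1-C4 and C9-C8 drop to single bonds, and C4-C9 rises to a double bond. C1 and C8 are the bridgehead carbons of the right-hand side, each with one hydrogen.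

The one group that is changed stands on C6. The trifluoromethyl member has a trifluoromethyl group there, joined through its carbon; the methoxy member has a methoxy group, joined through its oxygen. On the left-hand side this group sits on an alkyne carbon, directly on an atom whose bonds change. On the right-hand side it sits on the same atom, now a ring carbon bonded to the bridgehead C1 and double-bonded to C2.

A difference of 1.0 kcal/mol or less is too close to call; above that, the lower reaction energy is the more negative or less positive one; the four numbers rest on the structures optimised in the gas phase; right-hand side less left-hand side, taken between the separate, relaxed molecules of the two sides: that is either member's reaction energy; the four reaction energies are electronic energies, computed at B3LYP-D3(BJ)/def2-SVP. The trifluoromethyl member has a reaction energy of -37.6 kcal/mol in the gas phase, the methoxy member one of -40.2 kcal/mol: a difference of 2.6 kcal/mol, and the methoxy member lies lower. In a conductor-like polarizable continuum model of acetonitrile the trifluoromethyl member shows a reaction energy of -35.7 kcal/mol, the methoxy member one of -38.1 kcal/mol; the difference comes to 2.4 kcal/mol, and the lower value belongs to the methoxy member. Run the methoxy member's reaction forwards and the trifluoromethyl member's backwards, on paper: the energy of that exchange is the methoxy member's reaction energy less the trifluoromethyl member's. The shifts from the gas phase to the conductor-like model of acetonitrile are +1.9 kcal/mol (the trifluoromethyl member) and +2.1 kcal/mol (the methoxy member); the difference was -2.6 kcal/mol and becomes -2.4 kcal/mol: a change of 0.2 kcal/mol. Within the class (533 counted pairs from 315 reactions), this change of medium shifts a reaction energy by 2.0 kcal/mol and the difference within a pair by 0.5 kcal/mol, median sizes; in eight pairs out of ten the difference changes by at most 0.9 kcal/mol; for the 414 pairs that can be ranked in the gas phase, the ranking in the conductor-like model of acetonitrile is the same in 383, reversed in none and too close to call in 31; that count includes this pair. In the case of one more pair from this class, carry the difference in the gas phase over unchanged; eight times out of ten the difference in the conductor-like model of acetonitrile lies within 0.9 kcal/mol of that; the lower member stays the lower in 383 of 414 pairs that can be ranked; single reaction energies are shifted at least twice as much, 2.0 kcal/mol against 0.5 kcal/mol in the median; whether the continuum model is right in itself, these counts do not say. For this pair the rule is off by 0.2 kcal/mol, a miss within the 0.9 kcal/mol that covers eight pairs in ten; and the methoxy member keeps the lower reaction energy from the gas phase to the conductor-like model of acetonitrile.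

How often such an estimate holds was counted on some computed cases of the class; for further cases it may hold less often.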